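Two bonds have to be made in `C[C:2](C)=[N+:6]=[N-:3].C[C:9]([N+](=O)[O-])=[CH2:7]>>C[C:2]1(C)[N:6]=[N:3][C@@:9](C)([N+](=O)[O-])[CH2:7]1`, C2-C7 and N3-C9, while C2-N6 drops to a single bond and C7-C9 drops to a single bond. The step drawn here, read from left to right, is a 1,3-dipolar cycloaddition of a diazo compound to an alkene.

What are the two molecules? The diazo compound `C[C:2](C)=[N+:6]=[N-:3]` is a chain of three heavy atoms, C2, N6 and N3, with two methyl groups on C2. C2 is drawn double-bonded to N6, which carries a formal positive charge. N6 is drawn double-bonded to the terminal N3, which carries a formal negative charge. The alkene `[CH2:7]=[C:9](C)[N+](=O)[O-]` has two ends: C7 is a methylene end with two hydrogens, and C9 bears a methyl group and a nitro group.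

Which end of the chain goes to which end of the alkene? C2 bonds to the methylene end C7, and the terminal N3 bonds to C9, the carbon that holds the nitro group. N6 gains no new partner, and N6-N3 is drawn as a double bond on both sides of the arrow. At the saddle point the reacting atoms C2, N6, N3, C9 and C7 form a ring of five.

What is new in the product? Every atom of both molecules stays in `C[C:2]1(C)[CH2:7][C@:9](C)([N+](=O)[O-])[N:3]=[N:6]1`, which carries a new five-membered ring. N6 and N3 are neighbours in that ring, and neither bears a formal charge any more. C2 now bears its two methyl groups, N6 and C7. C9 now bears its methyl group, its nitro group, N3 and C7, and it is a stereocentre, drawn in one configuration.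

Barriers from the complex of the two partners, in electronic energy, in the gas phase, on geometries optimised at B3LYP-D3(BJ)/def2-SVP. The two molecules first bind to a complex that lies 7.7 kcal/mol below them at B3LYP-D3(BJ)/def2-SVP; from the separated molecules the saddle point stands at 0.1 kcal/mol: the barriers here count from the complex, where the climb starts. The depth of the complex is no sharp number here: in a double-zeta basis close partners borrow each other's basis functions, and that lowers both the complex and the transition state by a few kcal/mol against the separated molecules.

This step's barrier is 7.8 kcal/mol at B3LYP-D3(BJ)/def2-SVP and 8.1 kcal/mol at B3LYP-D3(BJ)/def2-TZVP: it moves by +0.3 kcal/mol. Eight of ten of the 674 steps of its class computed alike show a move between +0.4 kcal/mol and +1.7 kcal/mol, with a median of +1.0 kcal/mol: this step lies under the lower end of that span. The barrier at B3LYP-D3(BJ)/def2-SVP with the class's median added came within 0.7 kcal/mol of the barrier at B3LYP-D3(BJ)/def2-TZVP in eight of ten or more of these steps: allow for as much on a next step of the class. For this step too the sum came within the allowance: 8.8 kcal/mol, 0.7 kcal/mol from its barrier at B3LYP-D3(BJ)/def2-TZVP; the allowance is the longer of the span's two sides, so a step beyond the span's nearer end can still lie within the allowance; without the median added the miss is 0.3 kcal/mol; this step is one of the 674 steps counted.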